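How far along its path does the saddle point of this step stand, and does that go with the rest of its class?

Start at the reactant end of the path, before any bond has started to change. Two separate molecules stand there, and the whole step as drawn reads `C[c:3]1[n:10][n:8][cH:1][n:5][n:4]1.COC[CH:11]=[CH2:9]>>COC[C@H:11]1[C@H:1]2[N:8]=[N:10][C@:3](C)([N:4]=[N:5]2)[CH2:9]1`. As drawn, from left to right, this step is a Diels-Alder reaction of an azine with an alkene.

Take the azine, `C[c:3]1[n:10][n:8][cH:1][n:5][n:4]1`, atom by atom. It is a six-membered ring of four nitrogens and two carbons. Going round it, the atoms are C3, N10, N8, C1, N5 and N4, and then the ring is back at C3. Two nitrogens stand between the two carbons on each side of the ring. C3 carries a methyl group. C1 carries a hydrogen. Each carbon has two ring nitrogens as its neighbours: N4 and N10 at C3, N5 and N8 at C1.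

Now the alkene, `[CH2:9]=[CH:11]COC`. Its double bond joins C9 and C11. C9 is a methylene end with two hydrogens and no other group. C11 carries one hydrogen and a methoxymethyl group. That group is attached through its methylene carbon, which is bonded to the ether oxygen, and the oxygen bears a methyl group.

The structures pair the atoms like this. C3-C9 forms, a new bond from the methyl-bearing carbon to the methylene end. C1-C11 forms, a new bond from the hydrogen-bearing carbon to the alkene carbon with the methoxymethyl group. Those are the two bonds that form, and none breaks outright. The rest is a change of bond order. C9-C11 drops to a single bond. In the ring, C3-N4, N5-C1, C3-N10 and N8-C1 each drop to a single bond, while N4-N5 and N10-N8 each rise to a double bond.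

The product, `COC[C@@H:11]1[CH2:9][C@:3]2(C)[N:10]=[N:8][C@H:1]1[N:5]=[N:4]2`, is bicyclic. C1 and C3 are its bridgeheads, and three bridges of two atoms run between them: N8 and N10, N5 and N4, C11 and C9. C3 now holds its methyl group, N4, N10 and C9. C1 holds its hydrogen, N5, N8 and C11. C11 stands next to C1 and keeps the methoxymethyl group.

Counted from the complex of the two partners, the energies are electronic, at B3LYP-D3(BJ)/def2-SVP in the gas phase; how far a bond has come is measured by the share made of its change in Wiberg bond order from end to end of the path. 15.1 kcal/mol up to the saddle point, -16.5 kcal/mol from end to end of the path. At the saddle point C3-C9 measures 2.15 Å (bond order 0.36) and C1-C11 measures 2.14 Å (bond order 0.36). On the mean the two forming bonds have come 39% of their way at the saddle point; the 210 steps of its class computed alike show a median of 42%, eight of ten between 39% and 44%: this step lies at the lower edge of that span, within a point of its end. These steps split at their median reaction energy, -7.0 kcal/mol: the more downhill half has its saddle points at a median of 41%, the other half at 43%: in this class the bonds have come less far at the saddle points of the more downhill steps; this step is of the more downhill half. Three classes computed alike, in the order of their median reaction energies, each with that median and with the median of how far the bonds have come at its saddle points: 196 steps of the kind a retro-Diels-Alder loss of dinitrogen from the bicyclic adduct of an azine and an alkene: -35.2 kcal/mol, 39%; 415 steps of the kind a 1,3-dipolar cycloaddition of a nitrone to an alkene: -20.9 kcal/mol, 39%; this step's own class, 210 steps: -7.0 kcal/mol, 42%. A next step of this step's class has 3 points to allow for around the class's median: eight of ten or more of its steps keep within that; less far the more downhill that next step is. At the more reliable ωB97M-V/def2-TZVP the median reaction energy for this step's class would be about -13 kcal/mol in place of -7.0 kcal/mol.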